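The changes that have to be made in `O=[C:3]=[CH:1]c1cccs1.C(c1cccs1)=[C:6]=[O:5]>>O=[C:3]1[C@@H:1](c2cccs2)/[C:6](=C/c2cccs2)[O:5]1` are four: C1-C6 forms, C3-O5 forms, C1-C3 drops to a single bond and C6-O5 drops to a single bond. The step drawn here, read from left to right, is a [2+2] cycloaddition of two ketenes to a 4-alkylidene beta-lactone (the diketene type). Both reactants are the same compound, a ketene with a thiophene ring on its terminal carbon, attached through the ring carbon next to sulfur. Each molecule contains a chain of three atoms joined by two consecutive double bonds: a terminal carbon bearing one hydrogen and the thiophene ring, a central carbon, and an oxygen. The labels give the two molecules different roles. In one ketene, C1 is the terminal carbon and C3 the central carbon, and the oxygen on C3 carries no label. In the other, C6 is the central carbon and O5 the oxygen, and the terminal carbon on C6 carries no label. The new bond C1-C6 therefore joins the terminal carbon of the one ketene to the central carbon of the other, and the new bond C3-O5 joins the central carbon of the one ketene to the oxygen of the other. The double bond from C3 to its unlabelled oxygen and the double bond from C6 to its unlabelled carbon are present on both sides of the drawing. The product contains a new four-membered ring of C1, C3, O5 and C6. In this ring, C3 is the carbonyl carbon of the lactone, C1 is a stereocentre bearing hydrogen and one thiophene ring, and C6 bears the exocyclic double bond to the carbon that holds the other thiophene ring. Counted from the separated molecules; in this class two molecules meet at the saddle point; all at B3LYP-D3(BJ)/def2-SVP, geometries and harmonic frequencies too, as ideal gases at 298.15 K and 1 atm each. From electronic to Gibbs free energy a barrier adds three changes: zero-point energy, thermal enthalpy, and entropy times minus the temperature. 13.1 kcal/mol in electronic energy, 28.1 kcal/mol in free energy: a correction of +15.0 kcal/mol. By itself the entropy term is +14.1 kcal/mol: two molecules that moved freely are one unit at the saddle point, and that motion is now vibration. 272 reactions of the class are counted: their median correction is +14.0 kcal/mol, and four of five run from +13.1 kcal/mol to +14.9 kcal/mol; here it lies over that range. What to try on a further reaction of the class: add 14.0 kcal/mol, allow a margin of 0.9 kcal/mol; at least four cases in five stayed inside that. 13.1 kcal/mol plus 14.0 kcal/mol makes 27.1 kcal/mol; computed: 28.1 kcal/mol; the gap, 1.0 kcal/mol, lies outside the margin.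

How often such an estimate holds was counted on some computed cases of the class; for further cases it may hold less often.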